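In the reactant of `CC(C)(C)[C:6]1=[CH:7][C@:4]2(C(F)(F)F)[C:2](=O)[O:1][C@H:11]1[CH:10]=[CH:9]2>>O=[C:2]=[O:1].CC(C)(C)[c:6]1[cH:11][cH:10][cH:9][c:4](C(F)(F)F)[cH:7]1`, a trifluoromethyl group sits on C4 and a tert-butyl group on C6, the ring neighbour of C11. As drawn, from left to right, this step is a retro-Diels-Alder loss of carbon dioxide from the bicyclic adduct of a 2-pyrone and an alkyne. The reactant has a bridged bicyclic framework with C4 and C11 as its bridgeheads. Three two-atom bridges join these carbons: C7 and C6, linked by a double bond; C9 and C10, linked by another double bond; and the ester unit made up of the carbonyl carbon C2 and the ring oxygen O1. C2 is attached to C4, and O1 is attached to C11, which also carries a hydrogen. C7, C9 and C10 carry one hydrogen each. The two bonds that break are C4-C2 and C11-O1, one at each bridgehead. No new bond joins two atoms that are unconnected in the reactant. One product is carbon dioxide, which consists of C2, O1 and the carbonyl oxygen, and in this molecule O1-C2 rises to a double bond. The other product is a benzene ring made up of C4, C7, C6, C11, C10 and C9. C7-C6 and C9-C10, drawn double in the reactant, and C4-C7, C4-C9, C10-C11 and C11-C6, drawn single there, are drawn as bonds of this benzene ring. The trifluoromethyl group on C4 and the tert-butyl group on C6 stand meta to each other on that ring, with C7 between them. A reaction energy is the difference between the separate, relaxed molecules of the two sides; the geometries come from B3LYP-D3(BJ)/def2-SVP and stay the same at both levels; all energies are electronic energies in the gas phase. For this step the calculation gives a reaction energy of -46.5 kcal/mol at B3LYP-D3(BJ)/def2-SVP and of -42.8 kcal/mol at ωB97M-V/def2-TZVP, a shift of +3.7 kcal/mol. Over 367 counted steps of this class, the median shift is +3.6 kcal/mol and eight of ten fall between +3.0 kcal/mol and +4.4 kcal/mol; among those counted, this step lies inside that span. With a further step of this class in hand, its reaction energy at B3LYP-D3(BJ)/def2-SVP plus 3.6 kcal/mol stands for the one at ωB97M-V/def2-TZVP, give or take 0.8 kcal/mol (how far the span above reaches from its median); it is the shift's spread that the margin measures: how near either level comes to the true value is another matter. For this step the rule yields -46.5 kcal/mol plus 3.6 kcal/mol, that is -42.9 kcal/mol; the value computed at ωB97M-V/def2-TZVP is -42.8 kcal/mol, a gap of 0.1 kcal/mol, inside the margin.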